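What has to change in `C[Si:5](C)(C)[C:7](c1ccc(C#N)cc1)=[O:3]>>C[Si:5](C)(C)[O:3][C:7]c1ccc(C#N)cc1`, and how high is the barrier for that change?

Si5-O3 has to form and Si5-C7 has to break, and those are the two bonds in the drawing that appear or vanish. As drawn, from left to right, this step is a 1,2-shift of silicon from carbon to oxygen in an acylsilane. Let us take the atoms one at a time, starting from the reactant. Silicon Si5 carries three methyl groups, and its fourth bond runs to C7. The three methyl groups stay on Si5 from left to right. C7 is the carbonyl carbon: it bears Si5, a double bond to O3, and an aromatic ring. That ring is a benzene ring of six carbons, joined to C7 through one ring carbon, and a cyano group stands on the ring carbon directly opposite, in the para position. O3 bears nothing but its double bond to C7, and the molecule carries no formal charge. The ring and the cyano group have no bond on the list of changes, and they are drawn the same on both sides of the arrow.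

Now the product. The trimethylsilyl group now stands on O3, through the new bond Si5-O3. C7-O3 drops to a single bond. O3 therefore bears two neighbours, Si5 and C7, and silicon still has four, with an oxygen in the place of a carbon. C7 is left with two neighbours, O3 and the ring, and is drawn as a neutral carbon with no further substituent, so the product is a siloxycarbene.

Both barriers are electronic energies in the gas phase, counted from the reactant at its lowest located minimum, on geometries from B3LYP-D3(BJ)/def2-SVP. At B3LYP-D3(BJ)/def2-SVP this step's barrier is 36.0 kcal/mol, at ωB97M-V/def2-TZVP 29.3 kcal/mol: a move by -6.7 kcal/mol. That move has a median of -6.8 kcal/mol in its class (41 steps computed alike) and runs from -7.7 kcal/mol to -6.7 kcal/mol in eight of ten: this step lies at the upper edge of that span. A next step of this class computed alike: its barrier at B3LYP-D3(BJ)/def2-SVP plus the class's median, give or take 0.9 kcal/mol, is what to expect at ωB97M-V/def2-TZVP: it held in eight of ten or more of these steps. On this step itself 36.0 kcal/mol with the median added gives 29.2 kcal/mol, 0.1 kcal/mol from the 29.3 kcal/mol at ωB97M-V/def2-TZVP: within that allowance; with nothing added the two barriers lie 6.7 kcal/mol apart; this step is itself among the 41 steps counted.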